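`C/[N+:4]([CH2-:8])=[CH:9]/C#N.CC(=O)N[CH:6]=[CH2:7]>>CC(=O)N[C@H:6]1[C@H:9](C#N)[N:4](C)[CH2:8][CH2:7]1`

`C/[N+:4]([CH2-:8])=[CH:9]/C#N.C1CC1[CH:6]=[CH2:7]>>C[N:4]1[CH2:8][CH2:7][C@@H:6](C2CC2)[C@@H:9]1C#N`

One class holds both reactions shown: taken from left to right as drawn, either one is a 1,3-dipolar cycloaddition of an azomethine ylide to an alkene.

The acetamido member carries an acetamido group on C6 where the cyclopropyl member carries a cyclopropyl group, and that is the single change between the two reactions. On the left-hand side of each reaction stand two separate molecules. One is common to both members: the azomethine ylide, in which N4 has a formal positive charge and a double bond to C9, the carbon holding the cyano group, and the methylene end C8 has a formal negative charge. The other is an alkene, with C6 double-bonded to its methylene end C7. On the right-hand side stands one uncharged molecule, with a five-membered ring of N4, C8, C7, C6 and C9. Two new bonds are present there, C9-C6 and C8-C7. C6-C7 drops to a single bond, and the carbon-nitrogen double bond of the ylide is gone, leaving a single bond. The changed group sits on C6, an atom whose bonds change, on both sides: on the left-hand side at the alkene double bond, on the right-hand side on a ring carbon bonded to C9 and C7. In the acetamido member the group's nitrogen is bonded to C6; in the cyclopropyl member a carbon of the three-membered ring is.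

The four numbers rest on the structures optimised in the gas phase; neither the kind of energy nor the level changes: each number is an electronic reaction energy at B3LYP-D3(BJ)/def2-SVP; which member has the lower, that is the more negative, reaction energy is said only for differences above 1.0 kcal/mol; right-hand side less left-hand side, taken between the separate, relaxed molecules of the two sides: that is either member's reaction energy.

The acetamido member's reaction energy in the gas phase amounts to -54.2 kcal/mol, the cyclopropyl member's to -57.1 kcal/mol; the cyclopropyl member's reaction energy is the lower of the two, by 2.9 kcal/mol.

For the reaction energy in a conductor-like polarizable continuum model of toluene the calculation returns -51.1 kcal/mol for the acetamido member and -54.1 kcal/mol for the cyclopropyl member; the two differ by 3.0 kcal/mol, with the cyclopropyl member the lower.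

The difference, the cyclopropyl member's reaction energy less the acetamido member's, is what a formal exchange would cost or give: the cyclopropyl member's reaction forwards together with the acetamido member's backwards.

The step from the gas phase to the conductor-like model of toluene changes the reaction energy of the acetamido member by +3.1 kcal/mol and that of the cyclopropyl member by +3.0 kcal/mol; the difference reads -2.9 kcal/mol in the gas phase and -3.0 kcal/mol in the conductor-like model of toluene and so changes by 0.1 kcal/mol.

From 354 reactions of this class 381 pairs were formed and counted: one reaction energy shifts by 2.3 kcal/mol and a pair's difference by 0.3 kcal/mol (median sizes); in eight pairs out of ten the difference changes by 0.5 kcal/mol at most; ranking is possible in the gas phase for 298 pairs: in the conductor-like model of toluene the ranking comes out the same in 288, opposite in none, too close to call in 10; that count includes this pair.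

Looking ahead to the next pair of this class, no correction is applied: the difference in the gas phase is taken over in the conductor-like model of toluene, and eight times out of ten that misses by 0.5 kcal/mol or less; in 288 of the 298 ranked pairs the lower member stays the same; single reaction energies are shifted at least twice as much, 2.3 kcal/mol against 0.3 kcal/mol in the median; what is measured is the change of medium, not the error of the continuum model.

Carried over unchanged, this pair's difference would be off by 0.1 kcal/mol, within the 0.5 kcal/mol allowed; in the gas phase as in the conductor-like model of toluene, the lower reaction energy belongs to the cyclopropyl member.

How often such an estimate holds was counted on some computed cases of the class; for further cases it may hold less often.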